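`CC(=O)OC[C:4]1=[CH:3][C@H:7](C)[S:9](=O)(=O)[CH2:6]1>>CC(=O)OC[C:4](/[CH:3]=[CH:7]/C)=[CH2:6].O=[S:9]=O`

`C[C@@H:7]1[CH:3]=[C:4](c2ccc(Cl)cc2)[CH2:6][S:9]1(=O)=O>>C/[CH:7]=[CH:3]/[C:4](c1ccc(Cl)cc1)=[CH2:6].O=[S:9]=O`

One class holds both reactions shown: taken from left to right as drawn, either one is a cheletropic loss of sulfur dioxide from a 3-sulfolene to a diene.

Apart from the sulfolenes' opposite configurations at C7, which do not affect the energies, one change separates the two drawings: the group on C4, acetoxymethyl in the acetoxymethyl member and 4-chlorophenyl in the 4-chlorophenyl member. The rest of the drawing is common to the pair, so one description does for both.

Left-hand side, each time: one molecule, a five-membered ring of S9, C7, C3, C4 and C6. S9 carries two oxygens, C7 carries a methyl group, and C3-C4 is the ring double bond. Right-hand side, each time: two molecules, sulfur dioxide, which holds S9, and an open-chain diene with the carbon sequence C6, C4, C3, C7.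

Bonds gone: C7-S9 and C6-S9 break. C3-C4 drops to a single bond. Note for later: C7-C3 rises to a double bond, and C4-C6 rises to a double bond. No pair of atoms is joined on the right that was unjoined on the left.

The varied group sits directly on C4, an atom whose bonds change, on both sides. On the left, C4 is the ring carbon between C3 and C6, two bonds from S9. On the right, C4 is an inner carbon of the diene, and C6 is its methylene end. The acetoxymethyl group is bound to C4 through its methylene carbon, which bears the ester oxygen. The 4-chlorophenyl group is bound through a ring carbon, with the chlorine para to that carbon.

Both reaction energies are defined alike: the difference between the separate, relaxed molecules of the two sides, with the left-hand side subtracted; the reaction energies compared are electronic ones, from the single level B3LYP-D3(BJ)/def2-SVP; the same structures, those optimised in the gas phase, are used in both media; a difference of 1.0 kcal/mol or less is too close to call; above that, the lower reaction energy is the more negative or less positive one.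

The acetoxymethyl member has a reaction energy of 8.8 kcal/mol in the gas phase, the 4-chlorophenyl member one of 10.1 kcal/mol; the two differ by 1.3 kcal/mol, with the acetoxymethyl member the lower.

The reaction energies in a conductor-like polarizable continuum model of toluene are 10.6 kcal/mol (the acetoxymethyl member) and 12.2 kcal/mol (the 4-chlorophenyl member): the acetoxymethyl member is lower in reaction energy by 1.6 kcal/mol.

On paper, the 4-chlorophenyl member's reaction forwards and the acetoxymethyl member's backwards add up to an exchange, whose energy is the 4-chlorophenyl member's reaction energy less the acetoxymethyl member's.

The shifts from the gas phase to the conductor-like model of toluene are +1.8 kcal/mol (the acetoxymethyl member) and +2.1 kcal/mol (the 4-chlorophenyl member); the difference reads +1.3 kcal/mol in the gas phase and +1.6 kcal/mol in the conductor-like model of toluene and so changes by 0.3 kcal/mol.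

From 285 reactions of this class 365 pairs were formed and counted: a pair's difference changes by a median of 0.2 kcal/mol, against 1.7 kcal/mol for a reaction energy alone, both as sizes; in eight pairs out of ten the change is 0.5 kcal/mol or less; of 269 pairs with a lower member in the gas phase, that member is still the lower in the conductor-like model of toluene in 262, the other one in none, and the call is too close in 7; this pair was itself counted.

Looking ahead to the next pair of this class, the difference in the gas phase is kept as the estimate in the conductor-like model of toluene, with 0.5 kcal/mol either way covering eight cases out of ten; the lower member stays the lower in 262 of 269 pairs that can be ranked; single reaction energies are shifted at least twice as much, 1.7 kcal/mol against 0.2 kcal/mol in the median; the accuracy of the continuum model is not what these counts test.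

Carried over unchanged, this pair's difference would be off by 0.3 kcal/mol, within the 0.5 kcal/mol allowed; in the gas phase as in the conductor-like model of toluene, the lower reaction energy belongs to the acetoxymethyl member.

How often such an estimate holds was counted on some computed cases of the class; for further cases it may hold less often.

On the same geometries the more reliable ωB97M-V/def2-TZVP gives gas-phase reaction energies of +17.7 kcal/mol for the acetoxymethyl member and +18.1 kcal/mol for the 4-chlorophenyl member.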